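`COC(=O)c1ccc([N+:7]([BH3-:8])=[CH2:1])cc1>>COC(=O)c1ccc([N:7]([BH2:8])[CH3:1])cc1`

`COc1ccc([N+:7]([BH3-:8])=[CH2:1])cc1>>COc1ccc([N:7]([BH2:8])[CH3:1])cc1`

The two reactions drawn here belong to one class: read from left to right, each is a hydride shift from boron to carbon in the Lewis adduct of a borane and an imine.

Both reactions share the same reacting core. N7 carries a formal positive charge and is joined by a double bond to the methylene carbon C1, by a single bond to B8 and by a single bond to a benzene ring. B8 carries a formal negative charge and three hydrogens, one of which is H8. In the same step, the H8-C1 bond forms and the B8-H8 bond breaks, and C1-N7 drops to a single bond. The products as drawn carry no formal charges: N7 bears three single bonds, to B8, which now holds two hydrogens, to C1, now a methyl carbon, and to the ring. The two members differ in one group, which stands on the ring carbon opposite the one bonded to N7. The 4-(methoxycarbonyl)phenyl member has an ester group there, attached through its carbonyl carbon, and the 4-methoxyphenyl member has a methoxy group, attached through its oxygen. Neither group stands on an atom of the bonds that form or break or next to one; each lies further off, across the ring.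

Both kinds of energy rest on the geometries computed at B3LYP-D3(BJ)/def2-SVP, and the harmonic frequencies are computed there too; every barrier below is computed at B3LYP-D3(BJ)/def2-SVP in the gas phase; at 1.0 kcal/mol or less a gap counts as too close to call; for either member a barrier is the height above the reactant at its lowest located minimum; a zero-point-corrected energy holds the electronic energy and the zero-point energy of the harmonic vibrations.

The 4-(methoxycarbonyl)phenyl member comes to a barrier of 25.8 kcal/mol in electronic energy, the 4-methoxyphenyl member to one of 28.0 kcal/mol, a gap of 2.2 kcal/mol with the 4-(methoxycarbonyl)phenyl member as the lower.

In the zero-point-corrected energy, the 4-(methoxycarbonyl)phenyl member has a barrier of 24.3 kcal/mol and the 4-methoxyphenyl member one of 26.4 kcal/mol; between the two lies a gap of 2.1 kcal/mol, the 4-(methoxycarbonyl)phenyl member being the lower.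

Going from electronic energy to the zero-point-corrected energy, the barrier of the 4-(methoxycarbonyl)phenyl member moves by -1.5 kcal/mol, that of the 4-methoxyphenyl member by -1.6 kcal/mol; the gap between the two, counted as the 4-methoxyphenyl member's barrier less the 4-(methoxycarbonyl)phenyl member's, changes from +2.2 kcal/mol to +2.1 kcal/mol, by 0.1 kcal/mol.

For the 130 pairs counted in this class, which 95 reactions make up, a single barrier moves by a median of 1.4 kcal/mol, the gap of a pair by a median of 0.2 kcal/mol, signs left aside; eight of ten gaps stay within 0.4 kcal/mol; of the 83 pairs whose gap is called in electronic energy, the order in the zero-point-corrected energy is the same in 80, the reverse in none and too close to call in 3; this pair is one of those counted.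

As for a further pair of this class, the gap in electronic energy carries over to the zero-point-corrected energy as it is, within 0.4 kcal/mol in eight cases of ten; the barriers themselves move at least twice as far: 1.4 kcal/mol in the median against 0.2 kcal/mol; what is counted is what the change of the kind of energy does to a pair's gap, not the error of the harmonic treatment.

For this pair the gap's move is 0.1 kcal/mol: within the 0.4 kcal/mol that covers eight cases of ten; the pair's order holds: the 4-(methoxycarbonyl)phenyl member has the lower barrier in electronic energy and in the zero-point-corrected energy.

How often such an estimate holds was counted on some computed cases of the class; for further cases it may hold less often.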